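Look first at what sits on the reacting atoms. The diene `C/[CH:6]=[CH:3]/[CH:5]=[CH:2]/Cl` carries a chlorine on one terminus, C2, and a methyl group on the other terminus, C6. The partner is the aldehyde `C[CH:7]=[O:1]`, in which C7 bears a methyl group and is doubly bonded to O1.

Which ways can the two join? There are two ways to pair the ends. On path 2 and path 1 the new bonds are C6-C7 and C2-O1, which puts the ring oxygen next to the chlorine-bearing carbon, as in `C[C@H:6]1[CH:3]=[CH:5][C@@H:2](Cl)[O:1][C@@H:7]1C` and `C[C@@H:6]1[CH:3]=[CH:5][C@H:2](Cl)[O:1][C@@H:7]1C`. On path 4 and path 3 the new bonds are C2-C7 and C6-O1, and the oxygen then stands next to the methyl-bearing carbon, as in `C[C@@H]1O[C@@H](C)C=C[C@H]1Cl` and `C[C@@H]1C=C[C@H](Cl)[C@H](C)O1`. In every case the reacting atoms form a ring of six atoms at the transition state. Path 2 and path 4 are exo, path 1 and path 3 are endo.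

What would you say from the drawings alone? The forecaster reasoned that the carbon-carbon bond would form ahead of the carbon-oxygen bond, so that positive character would build on the diene carbon that receives the oxygen. It reasoned that a chlorine lone pair should support such a centre, while a methyl group would do so only weakly, but this ranking is probably mistaken, since methyl usually stabilises a positive carbon better than chlorine does. The forecaster thought that the approach of C7 to the chlorine end would also be the more awkward one. The forecaster argued that the endo arrangement would gain nothing from the aldehyde methyl group, and that exo should therefore come below endo within each pair. The forecaster judged that the choice of ends would matter more than endo or exo.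

Now you need energies, and a convention for them: unless something else is named, an energy here is an electronic energy at ωB97M-V/def2-TZVP on geometries from B3LYP-D3(BJ)/def2-SVP in the gas phase, and a barrier is counted from the separated molecules. On the ranking of the four, the blind forecast that the barriers would rise in the order path 2, path 1, path 4 and path 3 does not hold: in rising order of the barrier in electronic energy above the separated molecules at ωB97M-V/def2-TZVP//B3LYP-D3(BJ)/def2-SVP in the gas phase: path 3, 23.3 kcal/mol; path 4, 24.8 kcal/mol; path 1, 26.4 kcal/mol; path 2, 28.5 kcal/mol.

Which path comes out on top, and what separates it from its nearest rival? Here path 3 is favoured over path 4, of the paths computed, and the barrier in electronic energy above the separated molecules at ωB97M-V/def2-TZVP//B3LYP-D3(BJ)/def2-SVP in the gas phase of path 4 lies 1.5 kcal/mol above that of path 3. Across all four, the calculation finds a range of 5.2 kcal/mol between the lowest and the highest value of the barrier in electronic energy above the separated molecules at ωB97M-V/def2-TZVP//B3LYP-D3(BJ)/def2-SVP in the gas phase in the series.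

How far along are the bonds at these saddle points? A word on definitions: the bond orders are of Wiberg's kind, in the IAO basis and the charges are IAO charges, at B3LYP-D3(BJ)/def2-SVP. By that measure the transition state is central in all four paths. On path 3 the two forming bonds have made 42% of their change in bond order on average at the transition state of path 3, and on path 2 the two forming bonds have made 41% of their change in bond order on average at the transition state of path 2. One path allows a statement about its two new bonds: at the transition state of path 1, C2-O1 is less advanced than C6-C7.

And the products? The reaction energies run as follows, in rising order of the reaction energy in electronic energy between the separate, relaxed molecules of the two sides at ωB97M-V/def2-TZVP//B3LYP-D3(BJ)/def2-SVP in the gas phase: path 2, -30.4 kcal/mol; path 3, -28.1 kcal/mol, and path 4, -27.9 kcal/mol, and path 1, -27.2 kcal/mol, about the same.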